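Which bonds change in `C[C@@H:7]1[CH:6]=[C:9](c2ccoc2)[O:2]1>>C/[CH:7]=[CH:6]/[C:9](c1ccoc1)=[O:2]`, and how high is the barrier of this step?

C7 carries a methyl group and a hydrogen, and it is the stereocentre of the reactant `C[C@@H:7]1[CH:6]=[C:9](c2ccoc2)[O:2]1`. C6, its neighbour, carries one hydrogen. C9 carries the furan ring, joined through the third position of that ring, and O2 stands between C9 and C7. O2, C7, C6 and C9 thus close a four-membered ring, drawn with a double bond between C6 and C9 and with single bonds on its other three sides.

Now the other side of the arrow. The product `C/[CH:7]=[CH:6]/[C:9](=[O:2])c1ccoc1` has no such ring. O2 is the oxygen of a carbonyl group at C9, and C9 links the furan ring to a chain made of C6, C7 and the methyl carbon. The double bond C6-C7 is drawn trans, and C7 is a stereocentre no longer. Reactant and product are isomers, since no atom enters or leaves, and the step is therefore a ring opening.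

Bond by bond, O2-C7 breaks, O2-C9 rises to a double bond, C6-C7 rises to a double bond, and C9-C6 drops to a single bond. Counted in electron pairs, the pair of O2-C7 ends up between C6 and C7, and the pi pair of C9-C6 ends up between C9 and O2. Each carbon keeps its substituents: the furan ring stays on C9, the hydrogen on C6, and the methyl group and the hydrogen on C7. The furan ring and the methyl group have no bond among those that change.

Each number in a solvent rests on single points at the gas-phase geometries, in electronic energy at B3LYP-D3(BJ)/def2-SVP, and is set against the gas phase; the barrier is counted from the minimum at the reactant end of the path; up to 0.5 kcal/mol counts as about the same.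

For this ring opening the calculation finds a barrier of 22.7 kcal/mol in the gas phase.

The conductor-like model lowers the barrier by 1.6 kcal/mol in acetonitrile and lowers it by 0.9 kcal/mol in toluene.

SMD lowers the barrier by 1.3 kcal/mol in acetonitrile and lowers it by 0.6 kcal/mol in toluene.

The conductor-like model and SMD lie within 0.5 kcal/mol of each other in the barrier, for each solvent.

The charges are IAO charges.

The labelled atoms are O2, C6, C7 and C9, the atoms of the reactant's ring as drawn, and the bonds that change at them are O2-C7, which breaks, O2-C9 and C6-C7, which each rise to a double bond, and C9-C6, which drops to a single bond.

At the transition state the labelled atoms bear 0.15 e more charge, signs aside, than at the reactant end of the path.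

Take 100 steps computed alike whose labelled atoms bear over 0.10 e more charge, signs aside, at the transition state: acetonitrile in the conductor-like model lowers the barrier in 64 of them, leaves it about the same in 21 and raises it in 15; this step is among the 64 with the lower barrier; in SMD acetonitrile lowers this step's barrier.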